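I start with the drawing: `CO/[CH:8]=[CH:5]/CCC/[CH:2]=[CH:9]/[C:1](C(F)(F)F)=[CH2:6]>>CO[C@H:8]1[CH2:6][C:1](C(F)(F)F)=[CH:9][C@@H:2]2CCC[C@@H:5]21`. C8 carries a methoxy group. Its double-bond partner C5 carries a chain of three methylene carbons, and that chain ends at C2. C2 is doubly bonded to C9. C9 is joined to C1, and C1 carries a trifluoromethyl group. C1 is doubly bonded to the methylene end C6.

As drawn, from left to right, this step is an intramolecular Diels-Alder reaction.

I commit to the bonds now. C6-C8 forms. C2-C5 forms. In the drawing, C1-C9 rises to a double bond. C6-C1, C9-C2 and C8-C5 each drop to a single bond. The product as drawn holds a six-membered ring fused to a five-membered ring.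

How high is the climb? The forecaster reasoned that the trifluoromethyl group on C1 would pull electron density out of the diene. It reasoned that the methoxy group on C8 would push density into the alkene. It expected a strong frontier interaction from that pairing. It also expected partly lost conjugation to keep the barrier from being very low.

And how far does the step fall? The forecaster reasoned that two pi bonds would become two sigma bonds. It expected a large release of energy from that change. That release should be slightly tempered by lost conjugation in the reactant and by the fused five-membered ring.

Now I need numbers, and one convention comes with them: the level is ωB97M-V/def2-TZVP//B3LYP-D3(BJ)/def2-SVP in the gas phase and the energies are given in electronic energy, unless something else is named; a barrier is counted from the reactant at its lowest located minimum. The saddle point stands at a 29.7 kcal/mol barrier in electronic energy above the reactant at its lowest located minimum at ωB97M-V/def2-TZVP//B3LYP-D3(BJ)/def2-SVP in the gas phase. The blind forecast of 21.0 kcal/mol for the barrier in electronic energy above the reactant at its lowest located minimum at ωB97M-V/def2-TZVP//B3LYP-D3(BJ)/def2-SVP in the gas phase lies 8.7 kcal/mol under the calculated value.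

Next I vary the method. Keeping the structures of the saddle point and of the minima on both sides as B3LYP-D3(BJ)/def2-SVP gave them, the barrier in electronic energy above the reactant at its lowest located minimum in the gas phase is 23.8 kcal/mol at B3LYP-D3(BJ)/def2-SVP, 22.1 kcal/mol at PBE0-D3(BJ)/def2-SVP, 24.5 kcal/mol at PBE0-D3(BJ)/def2-TZVP, 29.5 kcal/mol at ωB97X-D/6-311+G(d,p) and 29.7 kcal/mol at ωB97M-V/def2-TZVP. I take the shifts one at a time. I begin with this one: in electronic energy in the gas phase, the change from B3LYP-D3(BJ)/def2-SVP to PBE0-D3(BJ)/def2-SVP//B3LYP-D3(BJ)/def2-SVP lowers the barrier, counted from the reactant at its lowest located minimum, by 1.7 kcal/mol. Next, in electronic energy in the gas phase, the change from B3LYP-D3(BJ)/def2-SVP to PBE0-D3(BJ)/def2-TZVP//B3LYP-D3(BJ)/def2-SVP moves the barrier, counted from the reactant at its lowest located minimum, by 0.7 kcal/mol, which counts as about the same. Then, in electronic energy in the gas phase, the change from B3LYP-D3(BJ)/def2-SVP to ωB97X-D/6-311+G(d,p)//B3LYP-D3(BJ)/def2-SVP raises the barrier, counted from the reactant at its lowest located minimum, by 5.7 kcal/mol.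

Where does the step lead? The path ends with a reaction energy in electronic energy between the minima at the two ends of the path at ωB97M-V/def2-TZVP//B3LYP-D3(BJ)/def2-SVP in the gas phase that comes to -41.3 kcal/mol. The same path has a reaction energy in electronic energy between the minima at the two ends of the path at B3LYP-D3(BJ)/def2-SVP in the gas phase that comes to -36.4 kcal/mol. The calculation also holds a reaction energy in electronic energy between the separate, relaxed molecules of the two sides at ωB97M-V/def2-TZVP//B3LYP-D3(BJ)/def2-SVP in the gas phase that comes to -39.1 kcal/mol. The blind forecast of -34.0 kcal/mol for the reaction energy in electronic energy between the separate, relaxed molecules of the two sides at ωB97M-V/def2-TZVP//B3LYP-D3(BJ)/def2-SVP in the gas phase lies 5.1 kcal/mol over the calculated value.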